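Which bonds change in the step `C[C:9](C[CH:8]=[O:4])([NH2:2])[CH2:6]O>>[H]/[N:2]=[C:9](\C)C[CH:8]([OH:4])[CH2:6]O`, and what barrier does the calculation give for it?

In the amino aldehyde `C[C:9]([NH2:2])([CH2:6]O)C[CH:8]=[O:4]`, C9 carries a methyl group, the amino nitrogen N2, the hydroxymethyl carbon C6 and a methylene link to the aldehyde carbon C8, and C8 bears the carbonyl oxygen O4 and one hydrogen. Of the two hydrogens on N2, H2 is the one that takes part in the step. What changes in this step is this: a carbon-carbon bond forms, a hydrogen-oxygen bond forms, a carbon-carbon bond breaks, a hydrogen-nitrogen bond breaks, a carbon-nitrogen single bond becomes a double bond and a carbon-oxygen double bond becomes a single bond; the class of this step holds steps that start from one molecule, taken from a public data set and computed anew, that share one pattern of such changes with it. Of a structure only the changing bonds, and which of them have an atom in common, decide on membership; 10 non-hydrogen atoms is the largest member's size.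

The bond C9-C6 breaks and the bond C6-C8 forms, which hands the hydroxymethyl group from the nitrogen-bearing carbon to the carbonyl carbon. The bond N2-H2 breaks and the bond O4-H2 forms, which hands H2 from the nitrogen to the carbonyl oxygen. C9-N2 rises to a double bond, and C8-O4 drops to a single bond. At the saddle point the reacting atoms C9, C6, C8, O4, H2 and N2 form a ring of six atoms. The product `[H]/[N:2]=[C:9](\C)C[CH:8]([OH:4])[CH2:6]O` is an imine with a new hydroxyl group: N2 now bears one hydrogen, and C8 bears the hydroxymethyl group and the hydroxyl oxygen O4.

Counted from the minimum at the reactant end of the path: electronic energies, gas phase, geometries from B3LYP-D3(BJ)/def2-SVP throughout. The barrier of this step: 62.4 kcal/mol at B3LYP/def2-SVP; 61.5 kcal/mol at B3LYP-D3(BJ)/def2-SVP; the move, -0.9 kcal/mol. That move has a median of -0.8 kcal/mol in its class (60 steps computed alike) and runs from -2.0 kcal/mol to +0.3 kcal/mol in eight of ten: this step lies inside that span. The class's median move, -0.8 kcal/mol, is smaller than the allowance, so it is the allowance that counts; for a next step computed alike expect the barrier at B3LYP-D3(BJ)/def2-SVP within 1.2 kcal/mol of its barrier at B3LYP/def2-SVP plus the class's median: of the steps counted, eight of ten or more bear that out. Two distances for this step: 0.9 kcal/mol between its barriers at B3LYP/def2-SVP and at B3LYP-D3(BJ)/def2-SVP as they stand, 0.1 kcal/mol once the median is added (61.6 kcal/mol): the latter is within the allowance. This step is itself among the 60 steps counted. B3LYP-D3(BJ)/def2-SVP puts this step's barrier too low: on the same geometries ωB97M-V/def2-TZVP gives 69.4 kcal/mol.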